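I begin with the drawings. The 1,3-dioxolan-2-yl member is drawn as `C/[CH:3]=[CH:4]/[CH:7]=[CH2:1].C1COC([CH:5]=[O:9])O1>>C[C@H:3]1[CH:4]=[CH:7][CH2:1][C@H:5](C2OCCO2)[O:9]1`. The 2-chlorophenyl member is drawn as `C/[CH:3]=[CH:4]/[CH:7]=[CH2:1].Clc1ccccc1[CH:5]=[O:9]>>C[C@@H:3]1[CH:4]=[CH:7][CH2:1][C@@H:5](c2ccccc2Cl)[O:9]1`. The partner `[CH2:1]=[CH:7]/[CH:4]=[CH:3]/C` is the same in both. C1 is its methylene end, and C3 is the end that carries the methyl group. C5 is the carbonyl carbon and O9 its oxygen. C1-C5 forms. C3-O9 forms. C5-O9 drops to a single bond. C1-C7 and C4-C3 drop to single bonds, and C7-C4 rises to a double bond. The product ring has six atoms.

I fix the one change now. The varied group sits directly on C5, an atom that takes on a new bond. It stands one atom away from O9.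

The forecaster reasoned that a more electron-poor carbonyl should mean a lower barrier. It reasoned that the 1,3-dioxolan-2-yl group would withdraw electrons by induction and offer the carbonyl no conjugation. The forecaster expected the 2-chlorophenyl ring to stabilize the aldehyde by conjugation. That conjugation was expected to be largely lost on the way to the transition state. The ortho chlorine was thought to help somewhat by induction. The forecaster concluded that the 2-chlorophenyl aldehyde should be the more reluctant partner. It guessed a size for the gap as well.

Unless something else is named, an energy here is an electronic energy at ωB97M-V/def2-TZVP on geometries from B3LYP-D3(BJ)/def2-SVP in the gas phase and a barrier is counted from the separated molecules. The members are compared by their exo transition states, and the endo ones are left out. The blind forecast that the 1,3-dioxolan-2-yl member would have the lower barrier holds: the barrier in electronic energy above the separated molecules at ωB97M-V/def2-TZVP//B3LYP-D3(BJ)/def2-SVP in the gas phase for the 1,3-dioxolan-2-yl member, 16.6 kcal/mol, is lower than that for the 2-chlorophenyl member, 22.0 kcal/mol. On the size of the gap, the blind forecast of 2.5 kcal/mol for the gap by which the 1,3-dioxolan-2-yl member would lie below the other, both barriers taken in electronic energy above the separated molecules at ωB97M-V/def2-TZVP//B3LYP-D3(BJ)/def2-SVP in the gas phase, came out 2.9 kcal/mol too small.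

I write the difference down once, from one member to the other: the barrier in electronic energy above the separated molecules at ωB97M-V/def2-TZVP//B3LYP-D3(BJ)/def2-SVP in the gas phase of the 1,3-dioxolan-2-yl member lies 5.4 kcal/mol below that of the 2-chlorophenyl member.

Now I look inside each transition state. Bond orders are Wiberg bond orders in the IAO basis, at B3LYP-D3(BJ)/def2-SVP. The group sits on C5. The bond to ask about now is C1-C5. The two members are about the same in the mean share of their change in bond order that the two forming bonds have made and the share of its change in bond order that C1-C5 has made, all at the transition state.

Then C3-O9, the bond at the carbonyl oxygen. The share of its change in bond order that C3-O9 has made at the transition state of the 1,3-dioxolan-2-yl member, 31%, is smaller than that at the transition state of the 2-chlorophenyl member, 39%. I stay with one member for a moment: at the transition state of the 1,3-dioxolan-2-yl member, C1-C5 is further along than C3-O9.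

How evenly do the two forming bonds change? The synchronicity at the transition state of the 2-chlorophenyl member, 0.92, is larger than that at the transition state of the 1,3-dioxolan-2-yl member, 0.79.

Where does the step end? The reaction energy in electronic energy between the separate, relaxed molecules of the two sides at ωB97M-V/def2-TZVP//B3LYP-D3(BJ)/def2-SVP in the gas phase for the 2-chlorophenyl member, -26.8 kcal/mol, is higher than that for the 1,3-dioxolan-2-yl member, -32.7 kcal/mol.

One pair of barriers remains for me to set down. The barrier in electronic energy above the separated molecules at B3LYP-D3(BJ)/def2-SVP in the gas phase for the 1,3-dioxolan-2-yl member, 10.6 kcal/mol, is lower than that for the 2-chlorophenyl member, 17.1 kcal/mol.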